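Which bonds have to be made and which broken, atom by atom, in `C[N-:1][N+:5]#[C:7]C(F)(F)F.CC(=O)N[CH:4]=[CH2:9]>>CC(=O)N[C@@H:4]1[N:1](C)[N:5]=[C:7](C(F)(F)F)[CH2:9]1`?

Two bonds have to be made, C7-C9 and N1-C4, and no pair of atoms bonded on the left comes apart on the right. As drawn, from left to right, this step is a 1,3-dipolar cycloaddition of a nitrile imine to an alkene. The left side holds two molecules. One has a methyl group on N1, which carries a formal negative charge. N1 is joined to N5, which carries a formal positive charge, and N5 is joined by a triple bond to C7, the carbon that bears the trifluoromethyl group. The other molecule is an alkene of two carbons: C9 is a methylene end, and C4 carries one hydrogen and the nitrogen of an acetyl amide group, with a hydrogen of its own on that nitrogen. On the right stands one neutral molecule with a five-membered ring. The new bond C7-C9 joins the carbon with the trifluoromethyl group to the methylene end, and the new bond N1-C4 joins the methylated nitrogen to the carbon with the amide group. C4-C9 drops to a single bond. C7-N5 is drawn as a double bond in the product. The product shows neither formal charge. C4 is drawn as a stereocentre with one configuration.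

The geometries come from B3LYP-D3(BJ)/def2-SVP and stay the same at both levels; all energies are electronic energies in the gas phase; a reaction energy is the difference between the separate, relaxed molecules of the two sides. This step's reaction energy reads -69.8 kcal/mol at B3LYP-D3(BJ)/def2-SVP and -61.9 kcal/mol at B3LYP-D3(BJ)/def2-TZVP; the shift is +7.9 kcal/mol. Among the 323 steps counted for this class, shifts run from +5.8 kcal/mol to +9.1 kcal/mol in eight cases of ten, with a median of +6.8 kcal/mol; among those counted, this step lies inside that span. For a further step of this class, the class's rule gives that step's reaction energy at B3LYP-D3(BJ)/def2-TZVP as the one at B3LYP-D3(BJ)/def2-SVP plus 6.8 kcal/mol; 2.3 kcal/mol is the margin (how far that span reaches from its median); that margin is on the change of level alone. On this step: -69.8 kcal/mol plus 6.8 kcal/mol gives -63.0 kcal/mol; the value computed at B3LYP-D3(BJ)/def2-TZVP is -61.9 kcal/mol, a gap of 1.1 kcal/mol, inside the margin. With the geometries unchanged, a better level, ωB97M-V/def2-TZVP, gives this step a reaction energy of -74.6 kcal/mol.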